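Bonds to make and break, straight from the drawing: `C[C:7](Cl)=[C:5]=O.C1[CH:8]=[CH:9]1>>C[C@@:7]1(Cl)[C:5](=O)[C@@H:8]2C[C@H:9]12`. As drawn, from left to right, this step is a [2+2] cycloaddition of a ketene with an alkene to a cyclobutanone. C7-C9 and C5-C8 are the two new bonds, both between the two molecules. Nothing is broken outright: C7-C5 drops to a single bond, and C8-C9 drops to a single bond. On the left, the ketene `C[C:7](Cl)=[C:5]=O` has C7 carrying a methyl group and a chlorine, and C5 doubly bonded to C7 and to oxygen. Its partner is cyclopropene, `[CH:9]1=[CH:8]C1`, a three-membered ring of C8, C9 and a methylene carbon, with one hydrogen each on C8 and C9. On the right stands a single bicyclic molecule, `C[C@@:7]1(Cl)[C:5](=O)[C@@H:8]2C[C@@H:9]21`. Its four-membered ring runs C7, C5, C8, C9, with C5 as the carbonyl carbon. The three-membered ring shares C8-C9 with it.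

Each reaction energy is taken between the separate, relaxed molecules of the two sides; the comparison is of electronic energies in the gas phase; one set of geometries, optimised at B3LYP-D3(BJ)/def2-SVP, serves both levels. This step's reaction energy is -61.3 kcal/mol at M06-2X/def2-TZVP and -64.4 kcal/mol at ωB97M-V/def2-TZVP: a shift of -3.1 kcal/mol. Among the 85 steps counted for this class, the shift has its median at -2.9 kcal/mol; -3.6 kcal/mol to -2.5 kcal/mol holds eight of ten; among those counted, this step lies inside that span. As to a further step of the class, the reaction energy at ωB97M-V/def2-TZVP is estimated as the one at M06-2X/def2-TZVP less 2.9 kcal/mol, usually to within 0.7 kcal/mol, as far as that span reaches from the median; that margin is on the change of level alone. For this step the rule yields -61.3 kcal/mol less 2.9 kcal/mol, that is -64.2 kcal/mol; at ωB97M-V/def2-TZVP the calculation gives -64.4 kcal/mol; the two values lie 0.2 kcal/mol apart, inside the margin.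

How often such an estimate holds was counted on some computed cases of the class; for further cases it may hold less often.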